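Student: When someone quotes the barrier for this cycloaddition, which number do they mean?

Tutor: Start with the structures. The ylide `C/[N+:2]([CH2-:1])=[CH:3]/C#N` has a methyl group on N2, a bare methylene end at C1 with the formal negative charge, and a cyano group on C3. The alkyne `Br[C:8]#[CH:5]` carries bromine on C8 and a hydrogen on C5. In the product `C[N:2]1[CH2:1][CH:5]=[C:8](Br)[C@@H:3]1C#N` two new bonds appear: C3-C8 forms and C1-C5 forms. The triple bond C8-C5 drops to a double bond, and the double bond N2-C3 drops to a single bond. The drawn product is a five-membered ring.

A forecaster who saw only these structures reasoned that ylides of this kind should be among the most reactive dipoles. It thought the brominated alkyne would be a decent partner. The forecaster expected attraction between the carbanionic end and the polarised triple bond to help, while the lost conjugation of the ylide and the distortion of both partners should cost something. For the reaction energy, the forecaster argued that trading a triple bond and a weak delocalised system for two carbon-carbon single bonds and a ring double bond should release a great deal of energy.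

Now the convention: what follows is electronic energy at ωB97M-V/def2-TZVP on geometries from B3LYP-D3(BJ)/def2-SVP in the gas phase wherever nothing else is named, with each barrier counted from the separated molecules. For the saddle point the calculation finds a barrier in electronic energy above the separated molecules at ωB97M-V/def2-TZVP//B3LYP-D3(BJ)/def2-SVP in the gas phase that comes to 3.1 kcal/mol. On that height, the blind forecast of 10.0 kcal/mol for the barrier in electronic energy above the separated molecules at ωB97M-V/def2-TZVP//B3LYP-D3(BJ)/def2-SVP in the gas phase was 6.9 kcal/mol too high. The whole step comes with a -82.0 kcal/mol reaction energy in electronic energy between the separate, relaxed molecules of the two sides at ωB97M-V/def2-TZVP//B3LYP-D3(BJ)/def2-SVP in the gas phase. The blind forecast of -55.0 kcal/mol for the reaction energy in electronic energy between the separate, relaxed molecules of the two sides at ωB97M-V/def2-TZVP//B3LYP-D3(BJ)/def2-SVP in the gas phase was 27.0 kcal/mol too high.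

The starting point of the count is the next thing that can be varied. The two partners form a complex on the way in, and counting from it yields a barrier in electronic energy above the complex of the two partners at ωB97M-V/def2-TZVP//B3LYP-D3(BJ)/def2-SVP in the gas phase that comes to 6.8 kcal/mol. At the level of the geometries themselves, counted from the complex of the two partners the barrier in electronic energy at B3LYP-D3(BJ)/def2-SVP in the gas phase is 4.7 kcal/mol higher than counted from the separated molecules. Keep basis-set superposition in mind: with a double-zeta basis, partners that sit close use each other's basis functions, so the complex and the saddle point both come out a few kcal/mol too low relative to the separated molecules.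

Then the level of theory, on unchanged geometries: with the saddle point and the minima on both sides kept as optimised at B3LYP-D3(BJ)/def2-SVP, the barrier in electronic energy above the separated molecules in the gas phase comes to 0.8 kcal/mol at B3LYP-D3(BJ)/def2-SVP, 6.7 kcal/mol at B3LYP/6-31G(d), 1.7 kcal/mol at PBE0-D3(BJ)/def2-TZVP, 5.1 kcal/mol at ωB97X-D/def2-TZVP and 3.1 kcal/mol at ωB97M-V/def2-TZVP. Taken one at a time, set against B3LYP-D3(BJ)/def2-SVP, B3LYP/6-31G(d)//B3LYP-D3(BJ)/def2-SVP raises the barrier, counted from the separated molecules, by 6.0 kcal/mol, both in electronic energy in the gas phase. Next, set against B3LYP-D3(BJ)/def2-SVP, PBE0-D3(BJ)/def2-TZVP//B3LYP-D3(BJ)/def2-SVP moves the barrier, counted from the separated molecules, by 0.9 kcal/mol, which counts as about the same, both in electronic energy in the gas phase. Finally, set against B3LYP-D3(BJ)/def2-SVP, ωB97X-D/def2-TZVP//B3LYP-D3(BJ)/def2-SVP raises the barrier, counted from the separated molecules, by 4.4 kcal/mol, both in electronic energy in the gas phase.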